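`O=[C:2]([CH:6]=[N+:1]=[N-:8])[CH2:7]Cc1ccccc1`

Take the carbonyl carbon C2 and read what sits around it: an oxygen, the diazo carbon C6 and the methylene carbon C7. C7 carries a further methylene group, and that group carries a phenyl ring. Here is the reaction as drawn: `O=[C:2]([CH:6]=[N+:1]=[N-:8])[CH2:7]Cc1ccccc1>>[N:8]#[N:1].O=[C:2]=[CH:6][CH2:7]Cc1ccccc1`. As drawn, from left to right, this step is a Wolff rearrangement.

What does C6 carry in the reactant? It carries one hydrogen and a chain of two nitrogens: C6 is doubly bonded to N1, which bears a positive formal charge, and N1 is doubly bonded to the terminal N8, which bears a negative one. The diazo group therefore stands directly beside the carbonyl group, with C6 and C7 both attached to C2.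

Which bonds have to change? Compare the two sides of the arrow. C6-N1 breaks, and N1 and N8 leave as a separate, uncharged molecule in which N1-N8 is a triple bond. C7-C2 breaks as well, and C7-C6 is a new bond. C2-C6 rises to a double bond.

What is new in the organic product? It is a ketene: C2 now bears two neighbours, the oxygen and C6, with a double bond to each, and C6 bears its hydrogen, C7 and C2. In the reactant C2 stands between C6 and C7; in the product C6 stands between C2 and C7. The phenyl ring and the methylene group beside it are drawn alike on both sides, and none of their bonds stands among those that change.

Electronic energies in the gas phase, barriers from the reactant at its lowest located minimum; both levels on geometries from B3LYP-D3(BJ)/def2-SVP. At B3LYP-D3(BJ)/def2-SVP this step's barrier is 44.0 kcal/mol, at B3LYP-D3(BJ)/def2-TZVP 38.8 kcal/mol: a move by -5.2 kcal/mol. Of its class 103 steps are computed alike: for them that move has a median of -5.7 kcal/mol, and eight of ten lie between -6.2 kcal/mol and -4.9 kcal/mol: this step lies inside that span. What to allow for on a next step of this class computed alike: 0.8 kcal/mol around the barrier at B3LYP-D3(BJ)/def2-SVP with the class's median added, as in eight of ten or more of these steps. On this step itself 44.0 kcal/mol with the median added gives 38.3 kcal/mol, 0.5 kcal/mol from the 38.8 kcal/mol at B3LYP-D3(BJ)/def2-TZVP: within that allowance; with nothing added the two barriers lie 5.2 kcal/mol apart; this step is itself among the 103 steps counted.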